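I start with the ring of five reacting atoms in `CC/[CH:5]=[N+:6](/C)[O-:3].CC(=O)O[CH:8]=[CH2:4]>>CC[C@H:5]1[N:6](C)[O:3][C@@H:8](OC(C)=O)[CH2:4]1`: O3, N6, C5, C4 and C8. I read the left side. N6 is a positive nitrogen with a methyl group, a double bond to C5 and a single bond to the negative O3. C5 carries an ethyl group and one hydrogen. In the other molecule, C8 carries the acetoxy group, C4 is a methylene end, and a double bond joins them. Now the right side. Two bonds form: C5-C4 and O3-C8. C5-N6 drops to a single bond. C4-C8 drops to a single bond. The formal charges on N6 and O3 are gone. The product is a saturated ring of five atoms, with ethyl on C5, methyl on N6 and acetoxy on C8. The step drawn here, read from left to right, is a 1,3-dipolar cycloaddition of a nitrone to an alkene. The transition state is the exo one, with acetoxy as the reference group.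

One saddle point stands between the two sides. Yet I can quote its barrier in several ways. How high is the climb in each kind of energy? Where does it stand on the same geometries at other levels? Where does the step end?

I fix my convention before any number: unless something else is named, an energy here is an electronic energy at ωB97M-V/def2-TZVP on geometries from B3LYP-D3(BJ)/def2-SVP in the gas phase and a barrier is counted from the separated molecules. The calculation finds a barrier of 12.0 kcal/mol in electronic energy above the separated molecules at ωB97M-V/def2-TZVP//B3LYP-D3(BJ)/def2-SVP in the gas phase.

I go through the kinds of energy one at a time, beginning from this bare electronic value. With zero-point energy I write down a barrier of 13.5 kcal/mol in electronic energy with zero-point energy above the separated molecules at ωB97M-V/def2-TZVP//B3LYP-D3(BJ)/def2-SVP in the gas phase. For enthalpy I note a barrier of 12.8 kcal/mol in enthalpy above the separated molecules at ωB97M-V/def2-TZVP//B3LYP-D3(BJ)/def2-SVP in the gas phase. The free energy of activation is the Gibbs energy of the saddle point minus that of the starting molecules, at a given temperature and standard state. With harmonic modes I have a barrier of 26.7 kcal/mol in free energy (harmonic, 1 atm) above the separated molecules at ωB97M-V/def2-TZVP//B3LYP-D3(BJ)/def2-SVP in the gas phase. Now I change the treatment of the low modes, and the calculation arrives at a barrier of 27.4 kcal/mol in free energy (low modes after Grimme, 1 atm) above the separated molecules at ωB97M-V/def2-TZVP//B3LYP-D3(BJ)/def2-SVP in the gas phase. The standard state comes last. With harmonic modes I have a barrier of 24.8 kcal/mol in free energy (harmonic, 1 M) above the separated molecules at ωB97M-V/def2-TZVP//B3LYP-D3(BJ)/def2-SVP in the gas phase. With the low modes treated as before, I have a barrier of 25.5 kcal/mol in free energy (low modes after Grimme, 1 M) above the separated molecules at ωB97M-V/def2-TZVP//B3LYP-D3(BJ)/def2-SVP in the gas phase.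

Now I hold the geometries fixed and change the method. Side by side, the barrier in electronic energy above the separated molecules in the gas phase, always with the saddle point and the minima on both sides as optimised at B3LYP-D3(BJ)/def2-SVP, comes to 6.6 kcal/mol at B3LYP-D3(BJ)/def2-SVP, 11.0 kcal/mol at M06-2X/6-311+G(d,p), 10.1 kcal/mol at PBE0-D3(BJ)/def2-TZVP, 9.1 kcal/mol at ωB97X-D/def2-SVP and 12.0 kcal/mol at ωB97M-V/def2-TZVP. I take each shift in turn. In electronic energy in the gas phase, the change from B3LYP-D3(BJ)/def2-SVP to M06-2X/6-311+G(d,p)//B3LYP-D3(BJ)/def2-SVP raises the barrier, counted from the separated molecules, by 4.4 kcal/mol. In electronic energy in the gas phase, the change from B3LYP-D3(BJ)/def2-SVP to PBE0-D3(BJ)/def2-TZVP//B3LYP-D3(BJ)/def2-SVP raises the barrier, counted from the separated molecules, by 3.5 kcal/mol. In electronic energy in the gas phase, the change from B3LYP-D3(BJ)/def2-SVP to ωB97X-D/def2-SVP//B3LYP-D3(BJ)/def2-SVP raises the barrier, counted from the separated molecules, by 2.5 kcal/mol.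

Where does the step lead? The path shows a reaction energy of -22.6 kcal/mol in electronic energy between the minima at the two ends of the path at B3LYP-D3(BJ)/def2-SVP in the gas phase. The step has a reaction energy of -28.7 kcal/mol in electronic energy between the minima at the two ends of the path at ωB97M-V/def2-TZVP//B3LYP-D3(BJ)/def2-SVP in the gas phase.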